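`CC[C@@:3]1(c2ccco2)[CH2:7][C:9](=O)[O:6]1>>CC[C:3](c1ccco1)=[CH2:7].O=[C:9]=[O:6]`

`CC[C@@:3]1(c2cc(F)cc(F)c2)[CH2:7][C:9](=O)[O:6]1>>CC[C:3](c1cc(F)cc(F)c1)=[CH2:7].O=[C:9]=[O:6]`

The two reactions drawn here belong to one class: read from left to right, each is a loss of carbon dioxide from a beta-lactone ([2+2] cycloreversion to an alkene).

One thing differs between the two drawings, the group on C3: the 2-furyl member carries a 2-furyl group there, the 3,5-difluorophenyl member a 3,5-difluorophenyl group. The 2-furyl group is a five-membered ring of four carbons and one oxygen, joined to C3 through the carbon next to that oxygen. The 3,5-difluorophenyl group is a benzene ring with a fluorine on each of the two positions meta to C3. The rest of each reactant is the same beta-lactone, a four-membered ring of three carbons and one oxygen. The ring runs from C3 to the methylene carbon C7, on to the carbonyl carbon C9, then to the ring oxygen O6 and back to C3. C3 also bears an ethyl group. In both members two ring bonds break, C7-C9 and C3-O6, and no new bond forms. C3-C7, single in the ring, rises to a double bond, and O6-C9 rises to a double bond as well. The changed group therefore sits directly on a reacting atom, the carbon that gives up its bond to O6. Each member gives two products: an alkene with C7 as its terminal methylene and with the ethyl group and the changed group on C3, and carbon dioxide, made up of C9, O6 and the carbonyl oxygen.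

The numbers compared are electronic energies at B3LYP-D3(BJ)/def2-SVP; the zero of both barriers is the reactant at its lowest located minimum; at 1.0 kcal/mol or less a gap counts as too close to call; both media use one set of geometries, optimised in the gas phase.

The barriers in the gas phase are 25.3 kcal/mol for the 2-furyl member and 34.0 kcal/mol for the 3,5-difluorophenyl member: the two lie 8.7 kcal/mol apart, and the 2-furyl member has the lower barrier.

The 2-furyl member comes to a barrier of 20.5 kcal/mol in a conductor-like polarizable continuum model of toluene, the 3,5-difluorophenyl member to one of 31.1 kcal/mol; between the two lies a gap of 10.6 kcal/mol, the 2-furyl member being the lower.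

From the gas phase to the conductor-like model of toluene the 2-furyl member's barrier moves by -4.8 kcal/mol and the 3,5-difluorophenyl member's by -2.9 kcal/mol; the 3,5-difluorophenyl member's barrier less the 2-furyl member's makes a gap of +8.7 kcal/mol before the change and of +10.6 kcal/mol after, a move of 1.9 kcal/mol.

Taking the counted pairs of the class together, 196 pairs of 106 reactions, the median size of a barrier's move is 2.2 kcal/mol, that of a gap's move 0.8 kcal/mol; 1.6 kcal/mol or less is the move of eight gaps in ten; counted over the 151 pairs whose gap is called in the gas phase: the same order in the conductor-like model of toluene in 145, the other order in none, too close to call in 6; this pair is among those counted.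

Should a further pair of this class come up, what the gap is in the gas phase serves as the estimate in the conductor-like model of toluene, and eight of ten stay within 1.6 kcal/mol of that; the barriers themselves move at least twice as far: 2.2 kcal/mol in the median against 0.8 kcal/mol; how true the continuum model is lies outside these numbers.

This pair's own move of the gap, 1.9 kcal/mol, lies beyond the 1.6 kcal/mol that covers eight cases of ten; and the order stands: the lower barrier is the 2-furyl member's in the gas phase and in the conductor-like model of toluene.

How often such an estimate holds was counted on some computed cases of the class; for further cases it may hold less often.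

The gas-phase barriers are better taken from ωB97M-V/def2-TZVP, which on the same geometries gives 33.3 kcal/mol for the 2-furyl member and 40.2 kcal/mol for the 3,5-difluorophenyl member.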